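`C=C1O[CH2:5][N+:4]1(C)[O-:1]`

Two bonds carry this step. C5-O1 forms, and C5-N4 breaks. I write the reactant down, `C=C1O[CH2:5][N+:4]1(C)[O-:1]`. N4 bears a formal positive charge, a methyl group and the oxide O1, which bears the negative charge. N4 sits in a four-membered ring beside the methylene C5, a ring oxygen and the carbon that holds the exocyclic methylene group.

Now the product, `C=C1O[CH2:5][O:1][N:4]1C`. O1 stands between C5 and N4. The ring has five members, and both formal charges are gone. The methylene C5 has passed from nitrogen to the oxide oxygen, and O1 stays bonded to N4 throughout. I commit to that reading and move on.

What is still open? How high is the saddle point above the reactant minimum? How much does that height depend on the level that evaluates it? I need a convention before any energy: energies are given in electronic energy at B3LYP-D3(BJ)/def2-SVP in the gas phase, unless something else is named, and a barrier is counted from the minimum at the reactant end of the path.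

I begin with the level that found the structures. For the transfer of C5 it yields a 44.3 kcal/mol barrier in electronic energy above the minimum at the reactant end of the path at B3LYP-D3(BJ)/def2-SVP in the gas phase. On the product side I note a -40.9 kcal/mol reaction energy in electronic energy between the minima at the two ends of the path at B3LYP-D3(BJ)/def2-SVP in the gas phase.

Two levels remain, and each is a single point on those same structures. The saddle point then stands at a 48.4 kcal/mol barrier in electronic energy above the minimum at the reactant end of the path at M06-2X/def2-TZVP//B3LYP-D3(BJ)/def2-SVP in the gas phase. As for the shift, set against B3LYP-D3(BJ)/def2-SVP, M06-2X/def2-TZVP//B3LYP-D3(BJ)/def2-SVP raises the barrier, counted from the minimum at the reactant end of the path, by 4.2 kcal/mol, both in electronic energy in the gas phase. The two minima are separated by a -38.3 kcal/mol reaction energy in electronic energy between the minima at the two ends of the path at M06-2X/def2-TZVP//B3LYP-D3(BJ)/def2-SVP in the gas phase.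

The third level remains. Here the migration of C5 comes with a 46.3 kcal/mol barrier in electronic energy above the minimum at the reactant end of the path at ωB97M-V/def2-TZVP//B3LYP-D3(BJ)/def2-SVP in the gas phase. For the two ends of the path I write down a -37.6 kcal/mol reaction energy in electronic energy between the minima at the two ends of the path at ωB97M-V/def2-TZVP//B3LYP-D3(BJ)/def2-SVP in the gas phase. And the shift: set against B3LYP-D3(BJ)/def2-SVP, ωB97M-V/def2-TZVP//B3LYP-D3(BJ)/def2-SVP raises the barrier, counted from the minimum at the reactant end of the path, by 2.0 kcal/mol, both in electronic energy in the gas phase.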